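`C/[C:2]([CH3:9])=[CH:8]/[CH:1]=[N:3]/C1CC1>>C[C:2](=[CH2:9])/[CH:8]=[CH:1]\[NH:3]C1CC1`

`C/[C:2]([CH3:9])=[CH:8]/[CH:1]=[N:3]/c1ccc([N+](=O)[O-])cc1>>C[C:2](=[CH2:9])/[CH:8]=[CH:1]\[NH:3]c1ccc([N+](=O)[O-])cc1`

As drawn, from left to right, either reaction is a [1,5] sigmatropic shift of hydrogen from a methyl group, cis to the imine carbon and facing the lone pair of nitrogen, to the nitrogen of a 1-azadiene, giving a dienamine.

The single change between the two structures is the group on N3: the cyclopropyl member carries a three-membered carbon ring there, and the 4-nitrophenyl member carries a benzene ring with a nitro group. Each molecule is a conjugated imine, with N3 double-bonded to C1, C1 joined to C8, and C8 double-bonded to C2. C2 bears two methyl groups, and C9 is the carbon of one of them; the other methyl group takes no part.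

The same atoms react in both members. The H9-C9 bond breaks and the H9-N3 bond forms, which carries H9 from one end of the chain to the other. The double bonds shift along the chain: C9-C2 rises to a double bond, C8-C1 rises to a double bond, C2-C8 drops to a single bond, and C1-N3 drops to a single bond.

The changed group sits directly on N3, an atom that gains a bond to the former H9. Its point of attachment is the reacting nitrogen itself, while the nitro group of the 4-nitrophenyl member stands further off, on the ring carbon opposite the one bonded to N3.

Each product is a dienamine. C9 has become a terminal methylene carbon, and N3 carries the former H9, C1 and its group. As drawn, C2 and N3 lie cis across C8-C1.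

The zero of both barriers is the reactant at its lowest located minimum; both kinds of energy rest on the geometries computed at B3LYP-D3(BJ)/def2-SVP, and the harmonic frequencies are computed there too; every barrier below is computed at B3LYP-D3(BJ)/def2-SVP in the gas phase; gaps of 1.0 kcal/mol or less are left uncalled; a zero-point-corrected energy holds the electronic energy and the zero-point energy of the harmonic vibrations.

For the cyclopropyl member the barrier in electronic energy is 28.6 kcal/mol, for the 4-nitrophenyl member it is 24.7 kcal/mol, a gap of 3.9 kcal/mol with the 4-nitrophenyl member as the lower.

The barriers in the zero-point-corrected energy are 25.9 kcal/mol for the cyclopropyl member and 21.9 kcal/mol for the 4-nitrophenyl member: the 4-nitrophenyl member has the lower one, by 4.0 kcal/mol.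

From electronic energy to the zero-point-corrected energy the cyclopropyl member's barrier moves by -2.7 kcal/mol and the 4-nitrophenyl member's by -2.8 kcal/mol: the gap (the 4-nitrophenyl member's barrier less the cyclopropyl member's) goes from -3.9 kcal/mol to -4.0 kcal/mol and so moves by 0.1 kcal/mol.

Over 59 counted pairs, made of 47 reactions of this class, the sizes of the moves have these medians: 2.8 kcal/mol for a barrier, 0.1 kcal/mol for a gap; for eight of ten gaps the move is 0.2 kcal/mol or less; the order that is called in electronic energy, in 44 pairs, stands in the zero-point-corrected energy in 43, is turned round in none and is too close to call in 1; this pair is among those counted.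

As for a further pair of this class, the gap in electronic energy stands for the gap in the zero-point-corrected energy, give or take 0.2 kcal/mol in eight cases of ten; the barriers themselves move at least twice as far: 2.8 kcal/mol in the median against 0.1 kcal/mol; none of these numbers says how accurate the harmonic treatment is.

The gap of this pair moves by 0.1 kcal/mol, which lies within the 0.2 kcal/mol of eight in ten; the 4-nitrophenyl member has the lower barrier in electronic energy and in the zero-point-corrected energy alike: the order holds.

How often such an estimate holds was counted on some computed cases of the class; for further cases it may hold less often.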